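Which bonds have to be broken, and which gain order, on the way across `CCC[C@@H:3]1[CH2:9][O:5][C:8]1=O>>CCC[CH:3]=[C:8]=O.[CH2:9]=[O:5]`? The step drawn here, read from left to right, is a [2+2] cycloreversion of a beta-lactone to a ketene and a carbonyl compound. Start with the breaks: C3-C9 breaks, and O5-C8 breaks. What is new on the product side? C3-C8 rises to a double bond, and C9-O5 rises to a double bond. Now look at the molecules. On the left you have `CCC[C@@H:3]1[CH2:9][O:5][C:8]1=O`, a four-membered ring. Which atoms make up that ring? C3, C9, O5 and C8. C3 carries a propyl chain and one hydrogen and is drawn as a stereocentre, C9 is a methylene carbon, and C8 is a carbonyl carbon with its oxygen outside the ring. On the right you have two molecules. The ketene `CCC[CH:3]=[C:8]=O` holds C3 and C8, and the carbonyl compound `[CH2:9]=[O:5]`, formaldehyde, holds C9 and O5. The energies are electronic, in the gas phase; a reaction energy is the difference between the separate, relaxed molecules of the two sides; one set of geometries, optimised at B3LYP-D3(BJ)/def2-SVP, serves both levels. At B3LYP-D3(BJ)/def2-SVP this step's reaction energy is 37.7 kcal/mol; at ωB97M-V/def2-TZVP it is 38.4 kcal/mol: the reaction energy shifts by +0.7 kcal/mol. Among the 167 steps counted for this class, the shift has its median at +1.3 kcal/mol; 0.0 kcal/mol to +1.8 kcal/mol holds eight of ten; this step, one of those counted, lies inside that span. For a further step of this class, its reaction energy at B3LYP-D3(BJ)/def2-SVP plus 1.3 kcal/mol stands for the one at ωB97M-V/def2-TZVP, allowing 1.3 kcal/mol (how far the span above reaches from its median); such a margin covers the move from one level to the other and says nothing of the error left at the second. This step by the rule: 37.7 kcal/mol plus 1.3 kcal/mol comes to 39.0 kcal/mol, against 38.4 kcal/mol at ωB97M-V/def2-TZVP, 0.6 kcal/mol away, inside the margin.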